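How does this sulfine add to this alkene, and what does the path look like from start to finish?

Let us take it slowly, and start with the ring of five atoms in which the bonds change, reading it off the reaction as drawn: `CC(C)/[CH:9]=[S+:1]/[O-:4].C[C:8](C1CC1)=[CH2:3]>>CC(C)[C@H:9]1[S:1][O:4][CH2:3][C@@:8]1(C)C1CC1`. The step drawn here, read from left to right, is a 1,3-dipolar cycloaddition of a sulfine (a thiocarbonyl oxide) to an alkene. Three members of the ring, C9, S1 and O4, come from the sulfine `CC(C)/C=[S+]/[O-]`, and the other two, C8 and C3, come from the alkene `C=C(C)C1CC1`. The transition state of this step is exo.

Now read each partner in turn. In the sulfine, C9 carries an isopropyl group and one hydrogen and is double-bonded to S1. S1 bears the formal positive charge, and O4, bonded to S1, bears the formal negative charge. In the alkene, C8 carries a methyl group and a cyclopropyl group and is double-bonded to C3, a methylene end.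

Next compare the two sides of the arrow. Two bonds form, C9-C8 and O4-C3. C9-S1 drops to a single bond, and so does C8-C3. S1-O4 is drawn as a single bond on both sides. The product `CC(C)[C@H:9]1[S:1][O:4][CH2:3][C@@:8]1(C)C1CC1` therefore holds a ring in which S1 is bonded to O4, O4 to C3, C3 to C8, C8 to C9, and C9 to S1. The sulfine thus uses its two outer atoms, C9 and O4, with S1 between them, and the alkene uses both of its doubly bonded carbons.

That leaves the open questions. Where on the path does the transition state lie, and how high is it? Does the path run in one stage? Do C9-C8 and O4-C3 change together, or one after the other?

Two notes before we walk the path. Barriers are counted from the complex of the two partners; unless something else is named they are given in electronic energy, in the gas phase, at B3LYP-D3(BJ)/def2-SVP. The bond orders are of Wiberg's kind, in the IAO basis.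

The things to watch are the distances C9-C8 and O4-C3, their bond orders, and the energy beside them. Take a point on the climb: at 23% of the stretch of the path in which the bonds change the electronic energy at B3LYP-D3(BJ)/def2-SVP in the gas phase is 13.4 kcal/mol above the complex of the two partners, with C9-C8 at 2.53 Å (bond order 0.12), O4-C3 at 2.34 Å (0.13).

Now go on to the saddle point and ask where it sits. The transition state comes at 49% of the stretch of the path in which the bonds change. The calculation finds an 18.9 kcal/mol barrier in electronic energy above the complex of the two partners at B3LYP-D3(BJ)/def2-SVP in the gas phase, and right beside it stands a 27.6 kcal/mol barrier in electronic energy above the complex of the two partners at ωB97M-V/def2-TZVP//B3LYP-D3(BJ)/def2-SVP in the gas phase. Judged by how far the bond changes have come, the transition state is early. The path runs in one stage.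

What about the two new bonds at this saddle point, do they keep pace? At the transition state, O4-C3 and C9-C8 are about equally far along. Each bond also has its own mark along the path: C9-C8 reaches half of its change at 57% of the stretch of the path in which the bonds change, and O4-C3 reaches half of its change at 56% of that stretch.

Now read the same two distances and bond orders once more, at the next point of the path. At 50% of the stretch of the path in which the bonds change the electronic energy at B3LYP-D3(BJ)/def2-SVP in the gas phase is 19.0 kcal/mol above the complex of the two partners, with C9-C8 at 2.25 Å (bond order 0.38), O4-C3 at 2.06 Å (0.39). The point at 50% of that stretch is not the path's end: its energy stands 47.6 kcal/mol above the minimum at the product end of the path. The step has a reaction energy of -28.6 kcal/mol in electronic energy between the minima at the two ends of the path at B3LYP-D3(BJ)/def2-SVP in the gas phase. The def2-SVP basis is too small for the bonds of oxidised sulfur. B3LYP-D3(BJ)/def2-SVP puts this step's reaction energy too low: on the same geometries ωB97M-V/def2-TZVP gives -24.1 kcal/mol.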